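Let us put the step on the board and read it slowly: `[cH:3]1c(Br)cc(C(=O)OC)[c:2]([cH:4]1)OC(COc1cc2c(c(=O)cc(-c3ccccc3)o2)c(O)c1)=O.[CH3:8]>>c1(O)c2c(cc(oc2cc(c1)OCC(=O)O[C:2]1[C@@H:4]([CH:3]=C(Br)C=C1C(=O)OC)[CH3:8])-c1ccccc1)=O`. On seeing these structures, the forecaster reasoned that the new carbon-carbon bond would more than pay for what the ring would give up. In kind, the step is an addition of a small carbon radical to a ring carbon of a six-membered aromatic ring.

We read the labels next. C8 is the carbon of the methyl radical. C4 is a ring carbon carrying hydrogen, and its ring neighbours are C2 and C3. C2 carries an oxygen, and the bromine stands on the carbon next to C3. In the product, C4 bears C8 and one hydrogen, and the unpaired electron is drawn on C2. C4-C8 is the one bond drawn as new.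

Now we return to the forecaster's reasoning. The forecaster concluded that the step should release energy and have an early transition state. The forecaster judged the methyl radical to be nearly neutral and slightly nucleophilic. It reasoned that the ester group and the bromine would make the ring electron-poor by induction, and that this should lower the barrier a little. It expected easy attack at C4 with its single hydrogen. The neighbouring acyloxy group should add a small penalty. The forecaster assumed that dispersion attraction from the large substrate would lower the transition state relative to the separated species. An early transition state should leave C4-C8 long.

Now we turn to the calculation. The measure is gas-phase electronic energy, from the separated molecules. OrbMol v2 (a neural network potential) gave structures and energies.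

How high is the step? The calculation yields an 8.7 kcal/mol barrier. The blind guess of 6.5 kcal/mol for the barrier came out 2.2 kcal/mol too low. Beside that climb stands a -16.9 kcal/mol reaction energy between the separate, relaxed molecules of both sides. The path started from a single starting conformer.

We take the two ring bonds at C4 one picture at a time. We begin with C4-C2 of length 1.38 Å at the path's reactant end, beside C3-C4 measuring 1.38 Å in the path's first minimum. Next come C4-C2 measuring 1.41 Å at the saddle point, beside a C3-C4 separation of 1.41 Å at the saddle. Then we have a C4-C2 length of 1.49 Å at the product end of the path, beside C3-C4 measuring 1.50 Å at the product end of the path.

Now the bond between the two reacting carbons. For the new bond we read C4-C8 measuring 1.54 Å in the path's last minimum, and then C4-C8 measuring 2.17 Å in the transition state. The forecast of 2.30 Å for C4-C8 ended up 0.13 Å too long. The potential was fitted to ωB97M-V in def2-TZVPD. To agree with DFT on steps of this kind, the energy of the separated reactants was raised by four tenths of a kcal/mol.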